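One bond has to form and two have to break in `COC(=O)[CH2:6][C:9]1([N+:8](C)(C)[O-:7])CCC1>>COC(=O)[CH:6]=[C:9]1CCC1.C[N:8](C)[OH:7]`: H6-O7 forms, H6-C6 breaks and C9-N8 breaks. Let us read the left side on the board. We have `COC(=O)[CH2:6][C:9]1([N+:8](C)(C)[O-:7])CCC1`, where C9 is a carbon of a four-membered ring and carries N8, which bears two methyl groups and O7. N8 has a formal positive charge and O7 a formal negative charge. C6 is the methylene carbon joined to C9, and it carries the ester group. So O7 takes H6 from C6, N8 parts from C9 with O7 still attached, and C6-C9 rises to a double bond. On the right we have `COC(=O)[CH:6]=[C:9]1CCC1`, with its four-membered ring intact, and `C[N:8](C)[OH:7]`, where O7 carries the former H6.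

The step drawn here, read from left to right, is a Cope elimination.

We locate the saddle point and the minima on both sides at B3LYP-D3(BJ)/def2-SVP. The saddle point is s-cis: the carbonyl group on C6 has its oxygen on the same side of its bond to C6 as the forming double bond C6-C9. Two questions go on the board. How high is the barrier at the level of the geometry, and what do other levels make of the same structures?

The level is B3LYP-D3(BJ)/def2-SVP in the gas phase, the energies are given in electronic energy and a barrier is counted from the reactant at its lowest located minimum, unless something else is named. The saddle point gives a barrier that comes to 10.1 kcal/mol above the reactant at its lowest located minimum, in electronic energy at B3LYP-D3(BJ)/def2-SVP in the gas phase. For the step as a whole we have a 4.3 kcal/mol reaction energy between the separate, relaxed molecules of the two sides, in electronic energy at B3LYP-D3(BJ)/def2-SVP in the gas phase.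

Now we hold the structures and turn to M06-2X/6-311+G(d,p), as a single point on each. The saddle point gives a barrier that comes to 13.3 kcal/mol above the reactant at its lowest located minimum, in electronic energy at M06-2X/6-311+G(d,p)//B3LYP-D3(BJ)/def2-SVP in the gas phase. For the whole step we read a 5.6 kcal/mol reaction energy between the separate, relaxed molecules of the two sides, in electronic energy at M06-2X/6-311+G(d,p)//B3LYP-D3(BJ)/def2-SVP in the gas phase. Set against B3LYP-D3(BJ)/def2-SVP, M06-2X/6-311+G(d,p)//B3LYP-D3(BJ)/def2-SVP raises the barrier, counted from the reactant at its lowest located minimum, by 3.2 kcal/mol; both barriers are in electronic energy in the gas phase.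

Next on the board comes ωB97X-D/def2-SVP, again as single points on the same structures. Here the saddle point gives a barrier that comes to 10.6 kcal/mol above the reactant at its lowest located minimum, in electronic energy at ωB97X-D/def2-SVP//B3LYP-D3(BJ)/def2-SVP in the gas phase. The step as a whole comes out with a 6.1 kcal/mol reaction energy between the separate, relaxed molecules of the two sides, in electronic energy at ωB97X-D/def2-SVP//B3LYP-D3(BJ)/def2-SVP in the gas phase. Set against B3LYP-D3(BJ)/def2-SVP, ωB97X-D/def2-SVP//B3LYP-D3(BJ)/def2-SVP moves the barrier, counted from the reactant at its lowest located minimum, by 0.5 kcal/mol: the two values count as about the same; both barriers are in electronic energy in the gas phase.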